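On seeing `c1(c[c:1](n(n1)Cc1cc(nn1-c1ccccc1)C)[O-:7])C.C(NC)(=O)[CH2:4][Cl:6]>>n1n([c:1](cc1C)[O:7][CH2:4]C(NC)=O)Cc1cc(nn1-c1ccccc1)C.[Cl-:6]` the forecaster thought first of an anion and a polar neutral that would attract each other strongly. What happens here is an SN2 attack on an alkyl halide by an aryloxide.

What can be read off the drawing? The substrate carries its negative charge on O7, and O7 is bonded to C1 of a five-membered ring with two adjacent nitrogens. A methylene group links that ring to a second five-membered ring, and this second ring bears a phenyl group. The chloroacetamide has Cl6 on the methylene carbon C4, and C4 stands next to the amide carbonyl. In the product O7 is bonded to C4, and Cl6 has left as chloride. So O7-C4 forms and C4-Cl6 breaks. What has to be known is how high the barrier stands and how long these two bonds are at the transition state.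

The forecaster reasoned that the charge on O7 would be spread into the ring, and that the nucleophile would be only moderately strong. It expected the amide carbonyl to help carry the charge at C4. The forecaster judged that the saddle point would lie close to the separated reactants on the electronic surface. It reasoned that bringing two molecules together would cost translational and rotational entropy, and that this would add to the free energy. The forecaster concluded with one figure for the free energy barrier. The forecaster pictured a transition state somewhat early yet fairly central. It guessed a stretched C4-Cl6 and a long O7-C4, with a figure for each.

Any energy needs its terms stated. Barriers start from the isolated molecules, in gas-phase free energy (Grimme's treatment of low modes, 298 K, 1 atm), unless said otherwise. OrbMol v2 (a neural network potential) supplied the energies and coordinates.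

How do the two sides compare? The calculation returns an 8.8 kcal/mol reaction energy, between the separated, relaxed molecules of the two sides. And how high is the saddle point? It comes out with a barrier of 18.3 kcal/mol. The blind forecast of 11.0 kcal/mol for the barrier was 7.3 kcal/mol too low. The path was traced from one initial conformer.

Now the geometry and the bonds, where one convention must be fixed. GFN2-xTB provided charges and Wiberg bond orders. Do O7, C4 and Cl6 stand in line? The optimised structure shows O7-C4-Cl6 at 175° in the transition state. How far have the two bonds changed there? The saddle point carries an O7-C4 bond order of 0.40 at the transition state beside a C4-Cl6 bond order of 0.40. The bond from O7 into the ring needs checking too, and there the computation finds a C1-O7 bond order of 1.25. Where has the charge gone? The substrate has given up charge at the transition state, and the chloroacetamide has taken up charge at the transition state.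

That leaves the lengths. For the breaking bond, the reactant has C4-Cl6 measuring 1.78 Å at the path's reactant end, and the saddle point has a C4-Cl6 length of 2.31 Å in the transition state. The forecast of 2.14 Å for C4-Cl6 proved 0.17 Å too short. And the forming bond? The product has O7-C4 at 1.43 Å at the path's end, and the saddle point has O7-C4 of length 1.94 Å at the saddle. The forecast of 1.98 Å for O7-C4 proved 0.04 Å too long. The potential aims to copy ωB97M-V with def2-TZVPD. In a polar solvent, which stabilises the halide ion, such an alkylation as a rule runs downhill; the uphill reaction energy holds for the gas phase.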